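The starting ring as drawn carries a methyl group on one carbon, an aryl group on one nitrogen, and a carbonyl oxygen on its other carbon. The reaction as drawn is `C[c:4]1[n:7][n:6](-c2cccc(-c3ncco3)c2)[c:2](=O)[o:3]1>>C[C:4]#[N+:7][N-:6]c1cccc(-c2ncco2)c1.O=[C:2]=[O:3]`. As drawn, from left to right, this step is a loss of carbon dioxide from a 1,3,4-oxadiazol-2(3H)-one to a nitrile imine.

The starting material has a five-membered ring with its atoms in the order C4, N7, N6, C2 and O3. C4 carries the methyl group and has N7 and O3 as its ring neighbours. N7 has no substituent and sits between C4 and N6. N6 carries the aryl group, a benzene ring with an oxazole ring at the meta position. The oxazole is joined through its carbon between ring nitrogen and ring oxygen. C2 is the carbonyl carbon, flanked by N6 and O3, and its exocyclic oxygen stays on it through the step. The bonds that change all lie in the five-membered ring; the benzene and oxazole rings stand the same on both sides of the arrow.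

Two ring bonds break: C4-O3 and N6-C2. These two breaks cut the ring into two fragments. One fragment is C2 with its carbonyl oxygen and O3: C2-O3 rises to a double bond, and this fragment leaves as carbon dioxide. The other fragment is an open chain, with the methyl group on C4, then N7, then N6 with the aryl group. C4-N7 is drawn as a triple bond in it, N7 bears a formal positive charge and N6 a formal negative charge.

Electronic energies in the gas phase, barriers from the reactant at its lowest located minimum; both levels on geometries from B3LYP-D3(BJ)/def2-SVP. Between B3LYP/def2-SVP and B3LYP-D3(BJ)/def2-SVP this step's barrier moves by +0.1 kcal/mol: from 53.4 kcal/mol to 53.5 kcal/mol. Its class, 35 steps computed alike, has a median of +0.1 kcal/mol for that change, with eight of ten from -0.1 kcal/mol to +0.2 kcal/mol: this step lies inside that span. A small median move, +0.1 kcal/mol: on a next step of this class computed alike allow for 0.2 kcal/mol around the barrier at B3LYP/def2-SVP with the median added: so near the sum came to the barrier at B3LYP-D3(BJ)/def2-SVP in eight of ten or more of these steps. On this step itself 53.4 kcal/mol with the median added gives 53.5 kcal/mol, 0.0 kcal/mol from the 53.5 kcal/mol at B3LYP-D3(BJ)/def2-SVP: within that allowance.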